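Student: When methoxide meets isopropyl bromide and takes a proton, what happens to the bonds on the way to propene?

Tutor: Let us begin with what the drawings show. The base is `C[O-:7]`, a methyl group on an oxygen, O7, that bears the negative formal charge. The substrate is `C[C@H:8]([CH3:4])[Br:2]`. Its central carbon C8 holds the bromine Br2, one hydrogen and two methyl groups. One of these methyl groups is C4, and H4 is one of its hydrogens. So the hydrogen that matters sits one carbon away from the carbon that bears the bromine.

Now look at the products: `C[OH:7]`, `C[CH:8]=[CH2:4]` and `[Br-:2]`. Reading them against the starting materials gives the list of changes. O7-H4 forms, which turns the base into methanol. H4-C4 breaks. C8-Br2 breaks, and the bromine leaves with the negative charge. C4-C8, drawn single at the start, rises to a double bond. The shape of the transition state in the calculation is anti.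

That leaves questions which the drawings do not answer. Where on the path does the transition state lie? How high is it? Do the proton transfer and the departure of bromide happen in one go or in turn?

Two conventions are needed for the walk along the path. For the bonding, charges are IAO charges and bond orders are Wiberg bond orders in the IAO basis. For the energies, energies are given in electronic energy at B3LYP-D3(BJ)/ma-def2-SVP (no p functions on hydrogen) in a conductor-like polarizable continuum model of acetonitrile, unless something else is named, and a barrier is counted from the complex of the two partners; the geometries were optimised in that medium too.

We look at the top of the path, and there at three things: how close O7 has come to H4, how much of the hold of C4 on that hydrogen remains, and how long the bond to bromine has become. The calculation finds that at 42% of the stretch of the path in which the bonds change the electronic energy at B3LYP-D3(BJ)/ma-def2-SVP (no p functions on hydrogen) in a conductor-like polarizable continuum model of acetonitrile is 6.7 kcal/mol above the complex of the two partners, with O7-H4 at 1.48 Å (bond order 0.25), H4-C4 at 1.24 Å (0.62), C8-Br2 at 2.43 Å (0.49). As for the place of the top, the transition state comes at 42% of the stretch of the path in which the bonds change, and judged by how far the bond changes have come, the transition state is early.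

How high is that climb? The calculation gives a barrier of 6.7 kcal/mol in electronic energy above the complex of the two partners at B3LYP-D3(BJ)/ma-def2-SVP (no p functions on hydrogen) in a conductor-like polarizable continuum model of acetonitrile. On the same geometries the second method gives a barrier of 10.4 kcal/mol in electronic energy above the complex of the two partners at ωB97M-V/def2-TZVP//B3LYP-D3(BJ)/ma-def2-SVP (no p functions on hydrogen) in a conductor-like polarizable continuum model of acetonitrile.

Next comes the question of sequence. For the proton, the calculation finds that along the path H4-C4 and O7-H4 change together. For the leaving group, along the path C8-Br2 and O7-H4 change together. On the overall form, the path has a single stage.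

What remains is the product end. Look there at the same three distances, and ask whether H4 now belongs to the oxygen and whether bromide has gone its own way. The calculation finds that at 99% of the stretch of the path in which the bonds change the electronic energy at B3LYP-D3(BJ)/ma-def2-SVP (no p functions on hydrogen) in a conductor-like polarizable continuum model of acetonitrile is -19.0 kcal/mol above the complex of the two partners, with O7-H4 at 0.98 Å (bond order 0.77), H4-C4 at 1.93 Å (0.07), C8-Br2 at 2.87 Å (0.03).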